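How far does the barrier of this step depend on the calculation behind it, and what do I allow for on the next step of its kind?

Here is the step as drawn: `[H]/N=[C:9](/[O:2][C:6](C)=O)[C:7](N)=O>>C[C:6](=O)[C:7](N)=O.N=[C:9]=[O:2]`.

A class here gathers steps in which the same bonds change; in this step a carbon-carbon bond forms, a carbon-carbon bond breaks, a carbon-oxygen bond breaks and a carbon-oxygen single bond becomes a double bond; its fellow members are steps that start from one molecule, from two public data sets, recomputed here. Membership goes by the changing bonds and by which of them share an atom, not by what else the molecule bears; the largest member has 10 non-hydrogen atoms.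

Begin with the bonds that have to be made and broken: C6-C7 forms, C9-C7 breaks, C6-O2 breaks, and C9-O2 rises to a double bond. The reactant is one open-chain molecule. C9 carries a double bond to a nitrogen that bears one hydrogen, a single bond to O2 and a single bond to C7. O2 links C9 to C6. C6 is an acetyl carbon, with a methyl group and a carbonyl oxygen on it. C7 is an amide carbon, with a carbonyl oxygen and an amino group on it. C6 and C7 start with no bond between them, linked only through O2 and C9. At the saddle point, C6, O2, C9 and C7 form a ring of four atoms. One product, `C[C:6](=O)[C:7](N)=O`, has the new C6-C7 bond, which joins the acetyl carbon to the amide carbon and places two carbonyl groups side by side. The other, isocyanic acid, `N=[C:9]=[O:2]`, has C9 with two double bonds, one to nitrogen and one to O2.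

Electronic energies in the gas phase, barriers from the minimum at the reactant end of the path; both levels on geometries from B3LYP-D3(BJ)/def2-SVP. -0.5 kcal/mol: by so much this step's barrier moves from M06-2X/def2-TZVP, 72.0 kcal/mol, to ωB97M-V/def2-TZVP, 71.5 kcal/mol. The class's own record, 107 steps computed alike: a median move of -1.2 kcal/mol, eight of ten from -2.2 kcal/mol to 0.0 kcal/mol: this step lies inside that span. Add the class's median to a barrier at M06-2X/def2-TZVP: in eight of ten or more of these steps the sum lay within 1.2 kcal/mol of the barrier at ωB97M-V/def2-TZVP; on a next step of the class allow for as much. If nothing is added, this step's barrier at M06-2X/def2-TZVP is 0.5 kcal/mol off the one at ωB97M-V/def2-TZVP; the class's median added gives a sum of 70.8 kcal/mol, 0.7 kcal/mol away: within the allowance; on this step the median added makes the miss larger, not smaller. The 107 steps counted include this step.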